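`COc1cccc([N+:4]([CH-:1][CH:3]=[CH2:6])=[CH2:5])c1`

Which bonds between C1, C3, N4, C5 and C6 have to be made and broken? Read them off the drawing: `COc1cccc([N+:4]([CH-:1][CH:3]=[CH2:6])=[CH2:5])c1>>COc1cccc([N:4]2[CH:1]=[CH:3][CH2:6][CH2:5]2)c1`. As drawn, from left to right, this step is a 1,5-electrocyclisation of a C-vinyl azomethine ylide.

What do you have on the left? N4 carries a formal plus charge and three partners: the aryl ring, C5 through a double bond, and C1 through a single bond. C1 carries a formal minus charge and one hydrogen. It is joined to C3, which bears one hydrogen and is double-bonded to C6. And the aryl ring? It has a methoxy group meta to N4.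

What do you have on the right? A neutral molecule with no formal charges: a five-membered ring of N4, C1, C3, C6 and C5, with the methoxyphenyl group on N4.

What is new on the product side? C5-C6 forms, and it closes the ring. What is gone? You find no bond lost outright. N4-C5 drops to a single bond, C3-C6 drops to a single bond, and C1-C3 rises to a double bond. What sits at the two ends of the new bond? Two hydrogens on C5 and two on C6, with N4 as the other partner of C5 and C3 as the other partner of C6.

Each reaction energy is taken between the reactant and the product, each at its lowest located minimum; the comparison is of electronic energies in the gas phase; both levels are run on one set of geometries, from B3LYP-D3(BJ)/def2-SVP. This step's reaction energy reads -46.2 kcal/mol at M06-2X/def2-TZVP and -49.0 kcal/mol at ωB97M-V/def2-TZVP, a shift of -2.8 kcal/mol. Over 124 counted steps of this class, the shift has its median at -3.5 kcal/mol; -4.4 kcal/mol to -2.1 kcal/mol holds eight of ten; this step is among those counted and lies inside that span. For a further step of this class, take 3.5 kcal/mol off the value at M06-2X/def2-TZVP, and the result estimates its reaction energy at ωB97M-V/def2-TZVP, give or take 1.4 kcal/mol (how far the span above reaches from its median); that margin is on the change of level alone. This step by the rule: -46.2 kcal/mol less 3.5 kcal/mol comes to -49.7 kcal/mol, against -49.0 kcal/mol at ωB97M-V/def2-TZVP; the difference, 0.7 kcal/mol, is inside the margin.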